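I start at the reactant end of the path, with every bond still as drawn. The step is `c1ccc([C:6]2([C:5](=[O:9])[N-:8][Cl:4])CCC2)cc1>>c1ccc([C:6]2([N:8]=[C:5]=[O:9])CCC2)cc1.[Cl-:4]`. As drawn, from left to right, this step is a Hofmann rearrangement of an N-haloamide anion to an isocyanate and a halide ion.

I read the left side. C5 is a carbonyl carbon. Its oxygen is O9 and its nitrogen is N8. N8 carries the formal negative charge, and it also holds Cl4. On its other side C5 is joined to C6. C6 is a ring carbon that also bears a phenyl group. The saturated ring holds four carbon atoms.

Now the right side. N8 is bonded to C6 and to C5. C5 stands between N8 and O9, with a double bond to each. The ring and the phenyl group are still on C6. Cl4 stands alone as a halide ion and carries the negative charge.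

So I can write down what has to change. C6-N8 forms. C6-C5 breaks. N8-Cl4 breaks. That makes one new bond and two lost ones. C5-N8 rises to a double bond.

I fix how to read the numbers now. Unless the sentence names something else, read every energy as electronic energy at B3LYP-D3(BJ)/ma-def2-SVP (with p functions on hydrogen) in a conductor-like polarizable continuum model of water and every barrier as measured from the minimum at the reactant end of the path; the geometries were optimised in that medium too. By bond order is meant the Wiberg bond order in the IAO basis.

I turn to N8, Cl4 and C6 on the climb. At 26% of the stretch of the path in which the bonds change, the electronic energy at B3LYP-D3(BJ)/ma-def2-SVP (with p functions on hydrogen) in a conductor-like polarizable continuum model of water is 12.1 kcal/mol above the minimum at the reactant end of the path, with C6-N8 at 2.24 Å (bond order 0.15), C6-C5 at 1.72 Å (0.62), N8-Cl4 at 2.32 Å (0.46).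

Where does the transition state lie? The transition state lies at 30% of the stretch of the path in which the bonds change.

How high does the path stand there? The computed climb comes out as a barrier that comes to 12.6 kcal/mol above the minimum at the reactant end of the path, in electronic energy at B3LYP-D3(BJ)/ma-def2-SVP (with p functions on hydrogen) in a conductor-like polarizable continuum model of water. Beside it, the calculation gives a barrier that comes to 21.1 kcal/mol above the minimum at the reactant end of the path, in electronic energy at ωB97M-V/def2-TZVP//B3LYP-D3(BJ)/ma-def2-SVP (with p functions on hydrogen) in a conductor-like polarizable continuum model of water.

How far have the three forming and breaking bonds come at that saddle point? Early or late is judged here by the bond orders: on average the three forming and breaking bonds have come 40% of their way at the transition state (early under 40%, late over 60%), which makes it central; the place on the way, in per cent of the stretch, is a second measure.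

Do the bonds change together or one after the other? Along the path C6-C5 changes before C6-N8, and along the path C6-N8 lags behind N8-Cl4. Along the path the bonds change in one stage.

Now I look at C6-N8 again, with C6-C5 and N8-Cl4 beside it. At 98% of the stretch of the path in which the bonds change, the electronic energy at B3LYP-D3(BJ)/ma-def2-SVP (with p functions on hydrogen) in a conductor-like polarizable continuum model of water is 32.0 kcal/mol below the minimum at the reactant end of the path, with C6-N8 at 1.52 Å (bond order 0.85), C6-C5 at 2.20 Å (0.05), N8-Cl4 at 3.15 Å (0.01).

The path goes on beyond the point at 98% of that stretch: the energy there is still 14.2 kcal/mol above the minimum at the product end of the path. In the calculation, the step carries a reaction energy of -46.2 kcal/mol between the minima at the two ends of the path, in electronic energy at B3LYP-D3(BJ)/ma-def2-SVP (with p functions on hydrogen) in a conductor-like polarizable continuum model of water. This step's reaction energy is better taken from ωB97M-V/def2-TZVP, which on the same geometries gives -38.7 kcal/mol.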